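Which bonds have to be made and broken between the labelled atoms of `FC(F)(F)[c:6]1[n:5][n:4][n:8](-c2ccccc2Cl)[n:9]1>>FC(F)(F)[C:6]#[N+:9][N-:8]c1ccccc1Cl.[N:5]#[N:4]`?

The step drawn here, read from left to right, is a loss of dinitrogen from a 2,5-disubstituted tetrazole to a nitrile imine.

Two bonds break: C6-N5 and N8-N4. Both lie in the ring of the reactant, and no two atoms that stand apart in the reactant are joined in the products. Two further bonds change, C6-N9 and N4-N5: each stays between the same two atoms and goes up in bond order.

What is the reactant? It is one neutral molecule built on a five-membered ring of one carbon and four nitrogens. Going round the ring, the atoms run C6, N5, N4, N8, N9 and back to C6. N4, N5 and N9 carry no substituent, and the two substituents stand on C6 and N8, with N9 as the one ring atom between them.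

What is attached at the reacting atoms? C6 bears a trifluoromethyl group, a carbon with three fluorines. N8 bears a six-membered aromatic carbon ring, a phenyl ring with one chlorine on the carbon next to the point of attachment.

Which atoms leave? Cutting C6-N5 and N8-N4 frees N4 and N5 from the ring as one unit, and the five-membered ring is gone. These two atoms form dinitrogen, a separate molecule held by the triple bond N4-N5.

What remains? The second product is an open chain. Its new feature is a triple bond C6-N9, with a positive formal charge on N9 and a negative formal charge on N8. C6 now bears the trifluoromethyl group and N9 alone, and N8 bears the chlorophenyl ring and N9.

Both barriers count from the minimum at the reactant end of the path, at B3LYP-D3(BJ)/def2-SVP, with geometries and harmonic frequencies of that level, as an ideal gas at 298.15 K and 1 atm; in this class one molecule passes through the saddle point.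

Added here are the changes in zero-point energy and thermal enthalpy and the entropy term, which is minus the temperature times the change in entropy.

36.8 kcal/mol in electronic energy, 32.7 kcal/mol in free energy: a correction of -4.1 kcal/mol.

One molecule keeps its translation and nearly all its rotation: the entropy term alone comes to -1.3 kcal/mol.

56 reactions counted for the class: a median correction of -4.3 kcal/mol, four in five between -4.9 kcal/mol and -3.9 kcal/mol; here it lies inside that range.

For a further reaction of the class: its electronic barrier less 4.3 kcal/mol, margin 0.6 kcal/mol: enough in at least four of five counted reactions.

Here: 32.5 kcal/mol with the median correction, 32.7 kcal/mol by the calculation: 0.2 kcal/mol apart, inside the margin.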